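Rings first. `[N:4]1([CH2:1]COC[CH2:2]1)[C:5](/[C:3]([CH3:6])=C/c1ccc(O[C@H]2[C@@H](O)[C@@H]([C@H](O2)[C@H](C)O)O)c(c1)O)=[O:7]`, case A, has an oxolane ring bearing hydroxyl groups and a hydroxyethyl arm, joined through an oxygen bridge to a benzene ring. That benzene ring carries a hydroxyl next to the bridge, and opposite the bridge an alkene chain runs out to a morpholine ring. `[CH2:8]1[N:10]([C:9]([CH:12]=[CH2:13])=[O:11])[CH2:14]CC[C@@H](C1)n1c2c(cc(cc2)C)nc1NC(c1cc(ccc1)C(F)(F)F)=O`, case B, has a methylated benzimidazole whose ring nitrogen bonds directly to an azepane ring, while a secondary amide link leads from the benzimidazole to a benzene ring with a trifluoromethyl group. The energies and geometries were obtained with OrbMol v2, which is a neural network potential. Now find the moving part in each drawing. The step, each time, is a turn around the bond from carbon to nitrogen in a tertiary amide. The local pattern is shared: a carbonyl carbon sits on a ring nitrogen, and ring methylene carbons flank that nitrogen, C1 and C2 at N4, C14 and C8 at N10. The differences start at the carbonyl carbon. C5 bears C3, an alkene carbon carrying methyl C6, whereas C9 bears C12, a vinyl carbon carrying C13 and a hydrogen. The nitrogen sits in a morpholine ring in case A and an azepane ring in case B. The molecules differ in more than the groups next to the axis. Start with the morpholine amide. Barriers count from the starting minimum, as gas-phase electronic energy. The turn here costs a barrier of 13.3 kcal/mol for case A. One starting conformer of each molecule was followed. Which ring carbon faces the carbonyl oxygen? Before the turn C1 of case A stands on the side of O7, and after the turn C2 does. Read the torsions as a pair. Before the turn the torsion O7-C5-N4-C1 of case A is about 0°, at the saddle point 61°, after the turn about 170°. At the saddle point the torsion angle O7-C5-N4-C2 of case A comes to -61°; it is about 160° before the turn and about 0° after the turn. At the saddle point C1 and C2 of case A straddle the carbonyl plane and lean toward O7. Before the turn C5-N4 of case A is 1.37 Å, at the transition state 1.44 Å, after the turn 1.36 Å. What does the nitrogen do on the way over? At the saddle point the angle sum at N4 of case A comes to about 330°; it is 358° before the turn and 359° after the turn. Next, check the alkene side. C3-C5 of case A turns as well on the way. The twist about C3-C5 (zero when flat) of case A is about 50° before the turn, about 5° in the transition state and about 80° after the turn. At the transition state C5-C3 of case A comes to 1.50 Å; it is 1.51 Å before the turn and 1.51 Å after the turn. C5-O7 of case A reads 1.21 Å in the transition structure, against 1.22 Å before the turn and 1.22 Å after the turn. The end minus the start of case A comes to 0.9 kcal/mol, and the two count as level. OrbMol v2 approximates ωB97M-V with def2-TZVPD. On to the azepane amide, read in the same order, where the energy profile shows a saddle point 18.5 kcal/mol above the start for case B. Before the turn C14 of case B stands on the side of O11, and after the turn C8 does. The dihedral angle O11-C9-N10-C14 of case B is about 0° before the turn, 76° at the saddle point and about 170° after the turn. The dihedral angle O11-C9-N10-C8 of case B reads -67° in the transition state, against about -165° before the turn and about -5° after the turn. At the transition state C14 and C8 of case B straddle the carbonyl plane and lean toward O11. C9-N10 of case B is 1.37 Å before the turn, 1.43 Å at the transition state and 1.36 Å after the turn. And the nitrogen this time? The total of the bond angles around N10 of case B reads about 350° at the saddle, against 358° before the turn and 359° after the turn. C9-C12 of case B is 1.50 Å before the turn, 1.49 Å in the transition state and 1.50 Å after the turn. The tilt about C12-C9, counted from flat, of case B goes from about 10° before the turn to about 0° at the saddle point and to about 20° after the turn. A single saddle point was located for each molecule, and more may exist. End minus start of case B is 0.4 kcal/mol, too little to call one the lower. Case A passes over a barrier 5.2 kcal/mol lower than that of case B.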